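In `C=[C:3]1[O:9][C:4](=O)[C@@:2]1(C)C(=O)N(C)C>>C=[C:3]=[C:2](C)C(=O)N(C)C.O=[C:4]=[O:9]`, two bonds have to break, C2-C4 and O9-C3, and two others have to gain in order, C2-C3 and C4-O9; all four pairs of atoms are bonded in the reactant. As drawn, from left to right, this step is a loss of carbon dioxide from a 4-alkylidene beta-lactone to an allene.

The reactant is built on a four-membered ring with one oxygen and three carbons, in the sequence C2, C3, O9, C4. C3 carries an exocyclic double bond to a methylene end and is joined within the ring to O9 and C2. C4 is the carbonyl carbon of the lactone: it bears a doubly bonded oxygen outside the ring, a single bond to O9 inside it, and its remaining bond runs to C2. O9 carries nothing outside the ring. C2 is a quaternary stereocentre. Beyond its two ring bonds, to C3 and C4, it bears a methyl group and the dimethylamide group, attached through the amide carbonyl carbon. The bonds to the methylene end, the methyl group and the dimethylamide group stand outside the set of bonds that change. Breaking C2-C4 and O9-C3 opens the ring at two opposite edges and parts the molecule into two fragments, one holding C2 and C3, the other C4 and O9. In the allene, C2-C3 rises to a double bond, C3 now bears two double bonds, and C2 keeps the methyl and dimethylamide groups. In carbon dioxide, C4-O9 rises to a double bond beside the former carbonyl bond of C4.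

The geometries come from B3LYP-D3(BJ)/def2-SVP; the barriers, electronic energies in the gas phase, count from the reactant at its lowest located minimum. The barrier of this step: 46.4 kcal/mol at B3LYP-D3(BJ)/def2-SVP; 43.3 kcal/mol at B3LYP-D3(BJ)/def2-TZVP; the move, -3.1 kcal/mol. Eight of ten of the 39 steps of its class computed alike show a move between -4.1 kcal/mol and -3.1 kcal/mol, with a median of -3.7 kcal/mol: this step lies at the upper edge of that span. The barrier at B3LYP-D3(BJ)/def2-SVP with the class's median added came within 0.6 kcal/mol of the barrier at B3LYP-D3(BJ)/def2-TZVP in eight of ten or more of these steps: allow for as much on a next step of the class. For this step the sum is 42.7 kcal/mol and the barrier at B3LYP-D3(BJ)/def2-TZVP 43.3 kcal/mol: 0.6 kcal/mol apart, within the allowance; with nothing added the two barriers lie 3.1 kcal/mol apart; this step is one of the 39 steps counted. This step's barrier is better taken from ωB97M-V/def2-TZVP, which on the same geometries gives 50.7 kcal/mol.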